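Bonds to make in `C/[N+:1]([CH2-:7])=[CH:6]/[C:9](C)=O.CO[C:5](C)=[CH2:3]>>CO[C@:5]1(C)[C@@H:6]([C:9](C)=O)[N:1](C)[CH2:7][CH2:3]1`: C6-C5 and C7-C3, two new carbon-carbon bonds, and no bond is drawn breaking outright. As drawn, from left to right, this step is a 1,3-dipolar cycloaddition of an azomethine ylide to an alkene. Ylide first, for my own later reference: N1 carries the positive charge, a methyl group, a double bond to C6 and a single bond to C7. C7 is a methylene end with the negative charge. C6 has one hydrogen and an acetyl group, attached through its carbonyl carbon C9. On the alkene, C3 is a methylene end, double-bonded to C5, and C5 carries a methoxy group and a methyl group. C6-C5 joins the carbon with the acetyl group to the carbon with the methoxy group; C7-C3 joins the two methylene ends. C5-C3 drops to a single bond. In the product, N1 has no formal charge and three single bonds, to C6, C7 and its methyl group. The new ring has five members: N1, C6, C5, C3 and C7. C5 and C6 are drawn as stereocentres in the product. Every barrier here is an electronic energy at B3LYP-D3(BJ)/def2-SVP; each barrier stands above the separated molecules; the geometries are those optimised in the gas phase, and a solvent model enters by single-point energies on them. The barrier of this step is 2.8 kcal/mol in the gas phase, 4.1 kcal/mol in a conductor-like polarizable continuum model of toluene: a change of +1.3 kcal/mol. With 168 steps of this class counted, eight of ten shifts lie from +0.9 kcal/mol to +1.9 kcal/mol, around a median of +1.3 kcal/mol; this step belongs to those counted and lies within that span. For a further step that belongs to this class, the estimate of the barrier in the conductor-like model of toluene is the value in the gas phase plus 1.3 kcal/mol; the margin that goes with the estimate is 0.6 kcal/mol, the span's greatest distance from the median; that margin is on the change of medium alone. For the step at hand, 2.8 kcal/mol plus 1.3 kcal/mol gives 4.1 kcal/mol, the very value computed in the conductor-like model of toluene, to the tenth; had nothing been added, 1.3 kcal/mol would lie between the two. With the geometries unchanged, a better level, ωB97M-V/def2-TZVP, gives this step a gas-phase barrier of 10.0 kcal/mol.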